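`C[c:3]1[n:8][n:1][cH:7][n:9][n:2]1.CO/[CH:5]=[CH:6]/[N+](=O)[O-]>>CO[C@H:5]1[C@H:7]2[N:1]=[N:8][C@:3](C)([N:2]=[N:9]2)[C@@H:6]1[N+](=O)[O-]`

`C[c:3]1[n:8][n:1][cH:7][n:9][n:2]1.CC/[CH:5]=[CH:6]/[N+](=O)[O-]>>CC[C@@H:5]1[C@H:7]2[N:1]=[N:8][C@:3](C)([N:2]=[N:9]2)[C@H:6]1[N+](=O)[O-]`

The two reactions shown share their class: either one, taken from left to right as drawn, is a Diels-Alder reaction of an azine with an alkene or allene.

One change separates the two reactions: the group on C5 is methoxy in the methoxy member and ethyl in the ethyl member. On both sides of each reaction that group is bonded straight to C5, an atom whose bonds change, through oxygen in the methoxy member and through its methylene end in the ethyl member. Left-hand side, both members: two separate molecules. One is a six-membered ring of four nitrogens and two carbons, one carbon bearing a methyl group and the other a hydrogen. Ring order for my notes: C3, N8, N1, C7, N9, N2, with the methyl group on C3. The other molecule is an alkene between C5 and C6, with a nitro group on C6. Right-hand side: one bicyclic molecule, C3 and C7 as bridgeheads, joined through N8 and N1, through N2 and N9, and through C6 and C5. New bonds in both members: C3-C6 and C7-C5. C6-C5 drops to a single bond. N2-N9 and N8-N1 each rise to a double bond, and C3-N2, C3-N8, N9-C7 and N1-C7 each drop to a single bond.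

A difference of 1.0 kcal/mol or less is too close to call; above that, the lower reaction energy is the more negative or less positive one; right-hand side less left-hand side, taken between the separate, relaxed molecules of the two sides: that is either member's reaction energy; in the solvent model no structure is relaxed again: reactants and products stand as optimised in the gas phase; the level B3LYP-D3(BJ)/def2-SVP and electronic energy are common to the four reaction energies.

The methoxy member's reaction energy in the gas phase amounts to -11.2 kcal/mol, the ethyl member's to -18.8 kcal/mol; the difference comes to 7.6 kcal/mol, and the lower value belongs to the ethyl member.

In a conductor-like polarizable continuum model of toluene the methoxy member shows a reaction energy of -9.1 kcal/mol, the ethyl member one of -17.3 kcal/mol, so that the ethyl member lies 8.2 kcal/mol lower.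

The difference, the ethyl member's reaction energy less the methoxy member's, is itself a reaction energy: that of a formal exchange, the ethyl member's reaction run forwards and the methoxy member's run backwards.

From the gas phase to the conductor-like model of toluene, +2.1 kcal/mol is the shift of the methoxy member's reaction energy and +1.5 kcal/mol that of the ethyl member's; the difference between the two changes by 0.6 kcal/mol, from -7.6 kcal/mol to -8.2 kcal/mol.

Within the class (319 counted pairs from 277 reactions), by size, reaction energies shift by 0.9 kcal/mol in the median and differences change by 0.4 kcal/mol; eight in ten differences change by no more than 0.7 kcal/mol; for the 233 pairs that can be ranked in the gas phase, the ranking in the conductor-like model of toluene is the same in 217, reversed in none and too close to call in 16; this pair is one of the pairs counted for the class.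

In the case of one more pair from this class, take the difference in the conductor-like model of toluene to be its value in the gas phase: within 0.7 kcal/mol of that value eight times out of ten; of the 233 ranked pairs the ranking survives in 217; one reaction energy alone shifts by 0.9 kcal/mol in the median, at least double the 0.4 kcal/mol of a difference; what is measured is the change of medium, not the error of the continuum model.

This pair: a change of 0.6 kcal/mol in the difference, within the 0.7 kcal/mol that covers eight pairs in ten; and the ethyl member keeps the lower reaction energy from the gas phase to the conductor-like model of toluene.

How often such an estimate holds was counted on some computed cases of the class; for further cases it may hold less often.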